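`COC(=O)C[N:2]=[N+:9]=[N-:1].C/[CH:6]=[CH:5]/C>>COC(=O)C[N:2]1[N:9]=[N:1][C@H:5](C)[C@H:6]1C`

`COC(=O)C[N:2]=[N+:9]=[N-:1].C/[CH:6]=[CH:5]/CO>>COC(=O)C[N:2]1[N:9]=[N:1][C@H:5](CO)[C@H:6]1C`

Taken from left to right as drawn, each of the two reactions is a 1,3-dipolar cycloaddition of an azide to an alkene.

One group is all that separates them: the methyl member has a methyl group on C5, the hydroxymethyl member a hydroxymethyl group on C5. Left-hand side, both members: two molecules. One is the same azide in each case, its nitrogen chain running N2, N9, N1, with N2 bonded to the methylene carbon of a methyl ester side arm. The other is an open-chain alkene with the double bond C6-C5 and a methyl group on C6. Right-hand side, both members: one molecule, built on a five-membered ring of N2, N9, N1, C5 and C6. New bonds: N2-C6 forms, and N1-C5 forms. N2-N9 drops to a single bond, C6-C5 drops to a single bond, and the formal charges drawn on the azide nitrogens are gone. Now the changed group. It stands directly on C5, an atom whose bonds change: on the left on an alkene carbon, on the right on a ring carbon bonded to N1 and C6. In the hydroxymethyl member the hydroxyl oxygen stands one carbon out from C5, on the methylene carbon attached to it.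

In the solvent model no structure is relaxed again: reactants and products stand as optimised in the gas phase; a reaction energy is, for both members, the difference between the separate, relaxed molecules of the two sides, left-hand side subtracted from right-hand side; two reaction energies within 1.0 kcal/mol of each other are too close to call; otherwise the more negative one is named as the lower; what is compared throughout is the electronic reaction energy at B3LYP-D3(BJ)/def2-SVP. Taken in the gas phase, the reaction energy is -31.4 kcal/mol in the methyl member's case and -35.4 kcal/mol in the hydroxymethyl member's; the two differ by 4.0 kcal/mol, with the hydroxymethyl member the lower. In a conductor-like polarizable continuum model of toluene the methyl member shows a reaction energy of -32.1 kcal/mol, the hydroxymethyl member one of -35.1 kcal/mol; the difference comes to 3.0 kcal/mol, and the lower value belongs to the hydroxymethyl member. The hydroxymethyl member's reaction energy less the methyl member's equals the energy of an exchange on paper, in which the hydroxymethyl member's reaction runs forwards and the methyl member's backwards. The methyl member's reaction energy shifts by -0.7 kcal/mol between the gas phase and the conductor-like model of toluene; the hydroxymethyl member's shifts by +0.3 kcal/mol; the difference reads -4.0 kcal/mol in the gas phase and -3.0 kcal/mol in the conductor-like model of toluene and so changes by 1.0 kcal/mol. For 837 counted pairs from 758 reactions of the class, this change of medium shifts a reaction energy by 0.5 kcal/mol and the difference within a pair by 0.3 kcal/mol, median sizes; in eight pairs out of ten the difference changes by at most 0.7 kcal/mol; a lower member is named in the gas phase in 574 pairs; in the conductor-like model of toluene that member stays lower in 541, gives way in none, and the call is too close in 33; this pair is one of the pairs counted for the class. If a pair is a new one of this class, estimate the difference in the conductor-like model of toluene by the one in the gas phase; eight times out of ten the two lie within 0.7 kcal/mol; the lower member stays the lower in 541 of 574 pairs that can be ranked; single reaction energies are shifted more, but less than twice as much: 0.5 kcal/mol against 0.3 kcal/mol in the median; whether the continuum model is right in itself, these counts do not say. Held against that rule, this pair's difference changes by 1.0 kcal/mol, outside the rule's 0.7 kcal/mol; the ranking is the same both times: the hydroxymethyl member lies lower in the gas phase and in the conductor-like model of toluene.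

How often such an estimate holds was counted on some computed cases of the class; for further cases it may hold less often.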